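Look at what sits on the reacting atoms in `N[C:8](O)=[O:9].[H]/[N:7]=[C:5](/C)N>>C[C:5]1(N)[O:9][C:8](N)(O)[NH:7]1`: C8 carries an amino group and a hydroxyl group next to its double bond to O9, and C5 carries a methyl group and an amino group next to its double bond to N7. The class of this step gathers steps that start from two molecules, drawn from a public data set and recomputed alike, in each of which, as here, a carbon-nitrogen bond forms, a carbon-oxygen bond forms, a carbon-nitrogen double bond becomes a single bond and a carbon-oxygen double bond becomes a single bond. The sorting looks at the changing bonds and at which of them share an atom, at nothing beyond in the molecules; the members hold up to 9 non-hydrogen atoms. What are the two molecules you have in front of you? The one holding C8 is carbamic acid, and the one holding C5 is acetamidine, whose N7 bears one hydrogen. Which bonds change, and between which atoms? Two bonds form: N7-C8 joins the imine nitrogen of the amidine to the carbonyl carbon of the acid, and C5-O9 joins the amidine carbon to the carbonyl oxygen. C8-O9 drops to a single bond, and C5-N7 drops to a single bond. Where do the reacting atoms stand at the saddle point? They form a ring of four atoms. And what do you hold at the end? The product, `C[C:5]1(N)[NH:7][C:8](N)(O)[O:9]1`, carries a new four-membered ring in which C5 bears the methyl and amino groups, C8 the amino and hydroxyl groups, and N7 a hydrogen. Electronic energies in the gas phase, barriers from the separated molecules; both levels on geometries from B3LYP-D3(BJ)/def2-SVP. -2.3 kcal/mol: by so much this step's barrier moves from M06-2X/def2-TZVP, 41.2 kcal/mol, to ωB97M-V/def2-TZVP, 38.9 kcal/mol. In its class, 88 steps computed alike, the same change comes to -1.5 kcal/mol in the median and to between -2.3 kcal/mol and -0.9 kcal/mol in eight of ten: this step lies at the lower edge of that span. The barrier at ωB97M-V/def2-TZVP of a next step computed alike is estimated by its barrier at M06-2X/def2-TZVP with the class's median added, give or take 0.8 kcal/mol: of the steps counted, eight of ten or more bear that out. Left as it stands, this step's 41.2 kcal/mol at M06-2X/def2-TZVP lies 2.3 kcal/mol from its barrier at ωB97M-V/def2-TZVP; with the median added the sum reads 39.7 kcal/mol and misses by 0.8 kcal/mol: within the allowance. This step is itself among the 88 steps counted.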